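`C[C@@H:1]([C:2](O)=[O:7])[C:8](N)=O`

Look at the ring in which the bonds change: at the saddle point the reacting atoms C1, C2, O7 and C8 form a ring of four atoms. Where do these atoms sit in the starting molecule? In `C[C@@H:1]([C:2](O)=[O:7])[C:8](N)=O`, C1 is the carbon that bears the methyl group, the acid carbon C2 and the amide carbon C8. O7 is the carbonyl oxygen of the acid group on C2.

Now read the product, `C/[CH:1]=[C:2](\O)[O:7][C:8](N)=O`. What has happened to the amide carbon? It has left C1 and now hangs on O7. In bonds: C1-C8 breaks, and C8-O7 forms. The two remaining edges of the ring adjust as drawn. C1-C2 rises to a double bond. C2-O7 drops to a single bond. The whole change reads `C[C@@H:1]([C:2](O)=[O:7])[C:8](N)=O>>C/[CH:1]=[C:2](\O)[O:7][C:8](N)=O`.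

You now have the step from its structures alone. What is still open? How high is the barrier for this migration? How much energy separates the two ends of the path? And how does each answer depend on the level at which you ask?

Before any energy you need the convention: the level is B3LYP-D3(BJ)/def2-SVP in the gas phase and the energies are given in electronic energy, unless something else is named; a barrier is counted from the minimum at the reactant end of the path.

Start with the geometry's own level, where the climb comes out as a barrier of 70.9 kcal/mol in electronic energy above the minimum at the reactant end of the path at B3LYP-D3(BJ)/def2-SVP in the gas phase. The two ends of the path are separated by a reaction energy of 20.9 kcal/mol in electronic energy between the minima at the two ends of the path at B3LYP-D3(BJ)/def2-SVP in the gas phase.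

What does the dispersion term do here? Leaving it out, you get a barrier of 70.6 kcal/mol in electronic energy above the minimum at the reactant end of the path at B3LYP/def2-SVP//B3LYP-D3(BJ)/def2-SVP in the gas phase, and at B3LYP-D3(BJ)/def2-SVP, in electronic energy, the D3(BJ) dispersion term moves the barrier, counted from the minimum at the reactant end of the path, by 0.4 kcal/mol, which counts as about the same. For the reaction itself the calculation then returns a reaction energy of 19.2 kcal/mol in electronic energy between the minima at the two ends of the path at B3LYP/def2-SVP//B3LYP-D3(BJ)/def2-SVP in the gas phase.

Next in line is a single point on the same set of optimised structures, with a barrier of 72.7 kcal/mol in electronic energy above the minimum at the reactant end of the path at M06-2X/def2-TZVP//B3LYP-D3(BJ)/def2-SVP in the gas phase. As for the shift, set against B3LYP-D3(BJ)/def2-SVP, M06-2X/def2-TZVP//B3LYP-D3(BJ)/def2-SVP raises the barrier, counted from the minimum at the reactant end of the path, by 1.8 kcal/mol, both in electronic energy in the gas phase. The ends of the path come with a reaction energy of 19.5 kcal/mol in electronic energy between the minima at the two ends of the path at M06-2X/def2-TZVP//B3LYP-D3(BJ)/def2-SVP in the gas phase.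

One level is left. For the reaction it has a reaction energy of 21.8 kcal/mol in electronic energy between the minima at the two ends of the path at ωB97M-V/def2-TZVP//B3LYP-D3(BJ)/def2-SVP in the gas phase. For the climb you find a barrier of 71.9 kcal/mol in electronic energy above the minimum at the reactant end of the path at ωB97M-V/def2-TZVP//B3LYP-D3(BJ)/def2-SVP in the gas phase. And the shift? Set against B3LYP-D3(BJ)/def2-SVP, ωB97M-V/def2-TZVP//B3LYP-D3(BJ)/def2-SVP moves the barrier, counted from the minimum at the reactant end of the path, by 1.0 kcal/mol, which counts as about the same, both in electronic energy in the gas phase.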